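`O=[C:8]1[CH:4]=[C:2](Cl)[C@@H:1]1Cl>>O=[C:8]=[CH:4]/[C:2](Cl)=[CH:1]\Cl`

`CC(C)(C)[C@@H:1]1[C:8](=O)[CH:4]=[C:2]1Cl>>CC(C)(C)/[CH:1]=[C:2](/Cl)[CH:4]=[C:8]=O`

One class holds both reactions shown: taken from left to right as drawn, either one is an electrocyclic ring opening of a cyclobutenone to a vinylketene.

The two structures differ at one position: C1 carries a chlorine atom in the chloro member and a tert-butyl group in the tert-butyl member. The left-hand side of each reaction is a four-membered ring holding a ketone carbonyl and one ring double bond; the right-hand side is an open chain with a ketene at one end. In both members the right-hand side holds double bonds absent from the left-hand side: C8-C4 rises to a double bond and C2-C1 rises to a double bond. Gone from the left-hand side are the ring bond C8-C1, which breaks, and the double bond between C4 and C2: C4-C2 drops to a single bond. C8, the carbonyl carbon of the ring, is the ketene carbon of the chain, doubly bonded to oxygen and to C4. The changed group sits on C1 on both sides, directly on an atom whose bonds change. On the left-hand side C1 is the saturated ring carbon, bonded to C8 and C2, and carries the group and one hydrogen. On the right-hand side C1 is the chain end opposite the ketene, doubly bonded to C2, and carries the group and one hydrogen.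

One definition serves both members: right-hand side less left-hand side, taken between the reactant and the product, each at its lowest located minimum; reactants and products keep the structures optimised at B3LYP-D3(BJ)/def2-SVP, at whichever level their energy is computed; only the level changes; the reaction energies stay electronic and in the gas phase; which member has the lower, that is the more negative, reaction energy is said only for differences above 1.0 kcal/mol.

The chloro member has a reaction energy of -5.8 kcal/mol at B3LYP-D3(BJ)/def2-SVP, the tert-butyl member one of 1.5 kcal/mol; the difference comes to 7.3 kcal/mol, and the lower value belongs to the chloro member.

Taken at B3LYP-D3(BJ)/def2-TZVP, the reaction energy is -6.8 kcal/mol in the chloro member's case and -1.7 kcal/mol in the tert-butyl member's; the two differ by 5.1 kcal/mol, with the chloro member the lower.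

The difference, the tert-butyl member's reaction energy less the chloro member's, is itself a reaction energy: that of a formal exchange, the tert-butyl member's reaction run forwards and the chloro member's run backwards.

The shifts from B3LYP-D3(BJ)/def2-SVP to B3LYP-D3(BJ)/def2-TZVP are -1.0 kcal/mol (the chloro member) and -3.2 kcal/mol (the tert-butyl member); the difference was +7.3 kcal/mol and becomes +5.1 kcal/mol: a change of 2.2 kcal/mol.

From 307 reactions of this class 350 pairs were formed and counted: signs aside, the median is 1.9 kcal/mol for a reaction energy's shift and 0.7 kcal/mol for a difference's change, and 1.4 kcal/mol bounds the change in eight pairs out of ten; a lower member can be named at B3LYP-D3(BJ)/def2-SVP in 259 pairs: at B3LYP-D3(BJ)/def2-TZVP the same member is lower in 220, the other in none, and the call is too close in 39; that count includes this pair.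

If a further pair from the class is to be judged, the difference at B3LYP-D3(BJ)/def2-SVP serves as the estimate at B3LYP-D3(BJ)/def2-TZVP, to within 1.4 kcal/mol eight times out of ten; of the 259 ranked pairs the ranking survives in 220; one reaction energy alone shifts by 1.9 kcal/mol in the median, at least double the 0.7 kcal/mol of a difference; the accuracy of either level is not what these counts test.

The rule, applied to this pair, misses by 2.2 kcal/mol, outside the 1.4 kcal/mol allowed; and the chloro member keeps the lower reaction energy from B3LYP-D3(BJ)/def2-SVP to B3LYP-D3(BJ)/def2-TZVP.

How often such an estimate holds was counted on some computed cases of the class; for further cases it may hold less often.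

The reaction energies are better taken from ωB97M-V/def2-TZVP, which on the same geometries gives -2.7 kcal/mol for the chloro member and +3.2 kcal/mol for the tert-butyl member. In electronic energy the step for the tert-butyl member is therefore uphill, not downhill.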